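Notes to self: one change on the azide. The reaction as drawn: `CC(C)[N:3]=[N+:8]=[N-:5].C=CC(=O)[CH:7]=[CH2:6]>>C=CC(=O)[C@@H:7]1[N:5]=[N:8][N:3](C(C)C)[CH2:6]1`. The isopropyl group sits directly on N3, an atom that gains a bond, and N3-C6 forms at the methylene end of the vinyl group. The carbonyl group sits on C7, where N5-C7 forms. N8 is the middle nitrogen of the azide and stays bonded to N3 and N5. The second azide is `[N-:5]=[N+:8]=[N:3]c1c(F)c(F)c(F)c(F)c1F`: pentafluorophenyl on N3 in place of isopropyl, with a ring carbon attached straight to that nitrogen. The other partner, `C=CC(=O)C=C`, stays as it is, and its second vinyl group takes no part.

From the structures the forecaster reasoned, mistakenly, that this pairing of atoms casts the azide as the electrophilic partner; in fact it joins the azide's nucleophilic end, N3, to the enone's electrophilic carbon C6. On that mistaken premise, a group that lowers the azide's empty orbital should help such a path. The forecaster thought that isopropyl would act as a mild donor and do nothing for the charge at N3. The forecaster reasoned that the pentafluorophenyl ring would make N3 more electrophilic, and that bending the azide toward the transition state would take less energy. The forecaster concluded that the pentafluorophenyl member would have the lower barrier, and that a clear gap would separate the two members.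

What follows is electronic energy at ωB97M-V/def2-TZVP on geometries from B3LYP-D3(BJ)/def2-SVP in the gas phase, with each barrier counted from the separated molecules, wherever nothing else is named. The blind forecast that the pentafluorophenyl member would have the lower barrier does not hold: the barrier in electronic energy above the separated molecules at ωB97M-V/def2-TZVP//B3LYP-D3(BJ)/def2-SVP in the gas phase for the isopropyl member, 12.0 kcal/mol, is lower than that for the pentafluorophenyl member, 13.4 kcal/mol. On the size of that gap, the blind forecast of 3.0 kcal/mol for the gap by which the pentafluorophenyl member would lie below the other, both barriers taken in electronic energy above the separated molecules at ωB97M-V/def2-TZVP//B3LYP-D3(BJ)/def2-SVP in the gas phase, came out 4.4 kcal/mol too large. Going from isopropyl to pentafluorophenyl on N3, the barrier in electronic energy above the separated molecules at ωB97M-V/def2-TZVP//B3LYP-D3(BJ)/def2-SVP in the gas phase of the pentafluorophenyl member lies 1.4 kcal/mol above that of the isopropyl member.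

Now the saddle points. In the isopropyl member and in the pentafluorophenyl member the reacting atoms form a ring of five atoms, with the carbonyl group on C7 s-cis to the reacting double bond. The bond orders are of Wiberg's kind, in the IAO basis, at B3LYP-D3(BJ)/def2-SVP. N3 carries the changed group. The bond to ask about next is N3-C6, then N5-C7 at the carbonyl end. The two members are about the same in the mean share of their change in bond order that the two forming bonds have made, the share of its change in bond order that N3-C6 has made and the share of its change in bond order that N5-C7 has made, all at the transition state. For where each saddle point sits on the path, the transition state is early in both members. On how evenly the two forming bonds change, the synchronicity at the transition state of the pentafluorophenyl member, 0.91, is larger than that at the transition state of the isopropyl member, 0.78.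

The step ends in `C=CC(=O)[C@H:7]1[CH2:6][N:3](C(C)C)[N:8]=[N:5]1` for isopropyl and `C=CC(=O)[C@H:7]1[CH2:6][N:3](c2c(F)c(F)c(F)c(F)c2F)[N:8]=[N:5]1` for pentafluorophenyl, with N3, N8, N5, C7 and C6 closed into a five-membered ring. For that end point, the reaction energy in electronic energy between the separate, relaxed molecules of the two sides at ωB97M-V/def2-TZVP//B3LYP-D3(BJ)/def2-SVP in the gas phase for the isopropyl member, -29.9 kcal/mol, and that for the pentafluorophenyl member, -29.8 kcal/mol, are about the same. Last comes the level of the geometries, where the barrier in electronic energy above the separated molecules at B3LYP-D3(BJ)/def2-SVP in the gas phase for the pentafluorophenyl member, 7.8 kcal/mol, is higher than that for the isopropyl member, 6.0 kcal/mol.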